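The drawn structures are `c1c(N[CH2:4]c2nnc(SC(C)C)n2-c2ccccc2)cccc1.C1([N:2]([O:9])C(c2c1cccc2)=O)=O>>n1nc(SC(C)C)n(c1[CH:4]Nc1ccccc1)-c1ccccc1.c1cccc2c1C([N:2]([OH:9])C2=O)=O`. The substrate holds a five-membered ring with three nitrogens and two carbons. One ring carbon bears the methylene carbon C4, which also carries the aniline nitrogen and two hydrogens, H4 among them. The phthalimide oxyl has its radical on O9, which is bonded to the imide nitrogen N2. On the right, the former H4 is bonded to O9, and C4 bears one hydrogen and an unpaired electron. The C4-H4 bond breaks and the H4-O9 bond forms. Read left to right, the step is a hydrogen atom transfer to the phthalimide N-oxyl radical.

What should a reader of these structures alone make of the barrier? The forecaster had the drawings, the changing bonds, the method and the questions, and no number. The forecaster reasoned that the C4-H4 bond would be unusually weak. It expected the radical at C4 to gain from the lone pair on the amine nitrogen and from conjugation with the triazole ring. The forecaster argued that an electrophilic oxyl meeting an electron-rich carbon would give the transition state some charge-transfer character. That should lower the barrier. The need to align the nitrogen lone pair with the breaking bond might work against this. The forecaster judged that soft modes and zero-point energy would roughly offset each other, and it expected the free energy barrier to land slightly above the electronic one.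

What should the transition state look like? The forecaster expected a transfer that gives out energy, and it pictured a slightly early transition state. It reasoned that a transfer between carbon and oxygen would remain fairly central. It then guessed a length for each of C4-H4 and H4-O9.

What is the barrier? Barriers count from the two partners' complex, as gas-phase free energy (298 K and 1 atm, low modes after Grimme). The neural network potential OrbMol v2 produced the energies and structures. The potential was trained to match ωB97M-V with def2-TZVPD. The electronic energies were corrected by a small network trained on similar steps at the potential's target DFT level. The computation gives a -6.7 kcal/mol reaction energy between the path's two minima, with the products still together as one complex. The step needs a 13.6 kcal/mol barrier. The blind forecast of 10.5 kcal/mol for the barrier came out 3.1 kcal/mol too low. One conformer and arrangement of the partners was followed, and a lower one is not ruled out.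

What of the bond that ties O9 to N2? The optimised structures give N2-O9 measuring 1.25 Å in the path's first minimum, N2-O9 measuring 1.32 Å at the saddle point and N2-O9 measuring 1.36 Å at the product end of the path.

How far has the breaking bond stretched? The reactant has a C4-H4 separation of 1.09 Å in the path's first minimum, and the saddle point shows C4-H4 of length 1.27 Å at the saddle point. The guess of 1.25 Å for C4-H4 turned out 0.02 Å too short.

And the new bond to oxygen? The product shows an H4-O9 length of 0.98 Å at the path's end, and the saddle point has an H4-O9 length of 1.30 Å at the saddle. The forecast of 1.29 Å for H4-O9 turned out 0.01 Å too short. A hydrogen bond that is not drawn joins the former H4 to a ring nitrogen (two bonds from C4) at the end. Thermal terms stem from the potential without the correction.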